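Here is what I have drawn on the board for you today: `COC(N=[C:7]=[N:6]C)OC.[O:1]=[CH:3][OH:5]>>COC(/N=[C:7](/[NH:6]C)[O:1][CH:3]=[O:5])OC`. Start with what sits on the reacting atoms. C7 is the central carbon of `C[N:6]=[C:7]=NC(OC)OC`, with a double bond drawn to N6 and another to the second nitrogen. N6 carries a methyl group, and the second nitrogen carries a carbon with two methoxy groups on it. In `[O:1]=[CH:3][OH:5]`, C3 carries one hydrogen, a double bond to O1 and a single bond to O5, and O5 carries H5.

Now compare the two sides of the arrow. On the right, the former H5 sits on N6, and O1 is joined to C7, so O1 links C7 to C3. You can read the changes straight from that: N6-H5 forms, C7-O1 forms and O5-H5 breaks. In the drawing, N6-C7 drops to a single bond, O1-C3 drops to a single bond, and C3-O5 rises to a double bond. The methyl group stays on N6, C3 keeps its hydrogen, and the carbon with the two methoxy groups stays on the second nitrogen, which now has the double bond to C7. The step drawn here, read from left to right, is an addition of a carboxylic acid to a carbodiimide over a ring of six, giving the O-acylisourea.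

Two conventions for our walk along the path. Bond orders are Wiberg bond orders in the IAO basis. What follows is electronic energy at B3LYP-D3(BJ)/def2-SVP in the gas phase, with each barrier counted from the complex of the two partners, wherever nothing else is named.

Take the path from the reactant end, and keep your eye on H5 and C7: once 4% of the stretch of the path in which the bonds change lies behind, the electronic energy at B3LYP-D3(BJ)/def2-SVP in the gas phase has come to 5.8 kcal/mol above the complex of the two partners; N6-H5 measures 1.63 Å (bond order 0.18), C7-O1 measures 2.45 Å (0.04), O5-H5 measures 1.01 Å (0.67). Where does the transition state lie on this stretch? The transition state comes at 41% of the stretch of the path in which the bonds change. The climb to that saddle point comes out as a barrier of 16.8 kcal/mol in electronic energy above the complex of the two partners at B3LYP-D3(BJ)/def2-SVP in the gas phase. Right beside it, you have a barrier of 18.6 kcal/mol in electronic energy above the complex of the two partners at ωB97M-V/def2-TZVP//B3LYP-D3(BJ)/def2-SVP in the gas phase.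

How far have the three bonds moved at that saddle point? The three forming and breaking bonds have made 48% of their change in bond order at the transition state, on average: by that measure (under 40% early, over 60% late) it is central; where it lies on the way, in per cent of the stretch, is another measure.

Do N6-H5, O5-H5 and C7-O1 change together or one after the other? Along the path O5-H5 and N6-H5 change together, and along the path N6-H5 changes before C7-O1. Look at N6-H5 and C7-O1 on the stretch: N6-H5 has made half of its change by 38% of the stretch of the path in which the bonds change, while C7-O1 has made half of its change by 61% of that stretch. The path runs in one stage.

Now go on to C7-O1 and O5-H5 once more: once 77% of the stretch of the path in which the bonds change lies behind, the electronic energy at B3LYP-D3(BJ)/def2-SVP in the gas phase has come to 7.8 kcal/mol above the complex of the two partners; N6-H5 measures 1.03 Å (bond order 0.77), C7-O1 measures 1.67 Å (0.65), O5-H5 measures 1.66 Å (0.11). At 77% of that stretch the path is not yet at its end: the energy there lies 13.7 kcal/mol above the minimum at the product end of the path. For the whole step you have a reaction energy that comes to -5.9 kcal/mol in electronic energy between the minima at the two ends of the path at B3LYP-D3(BJ)/def2-SVP in the gas phase.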